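How high is the barrier for this step, and what does its transition state look like?

Start with what the forecaster could see: the two structures, the bonds that change, the level and the medium. It could see no number from the calculation. The step as drawn is `CC(C)/[CH:6]=[S+:1]/[O-:2].COC(=O)C[C:9]#[C:3]C>>COC(=O)C[C:9]1=[C:3](C)[C@H:6](C(C)C)[S:1][O:2]1`. As drawn, from left to right, this step is a 1,3-dipolar cycloaddition of a sulfine (a thiocarbonyl oxide) to an alkyne. Partner A is `CC(C)/[CH:6]=[S+:1]/[O-:2]`, which bears S1, O2 and C6, and partner B is `C[C:3]#[C:9]CC(=O)OC`, which bears C3 and C9.

Read the structures atom by atom. In partner A, S1 is joined to O2 and to C6, and C6 carries an isopropyl group. In partner B, C3 carries a methyl group and C9 carries a methylene group, and that methylene bears the ester group. Two new bonds form, C6-C3 and O2-C9. The drawn product has a ring of five atoms: S1, O2, C9, C3 and C6. C6-S1 drops to a single bond, and the triple bond C3-C9 of partner B is a double bond in the product.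

From the structures the forecaster judged partner B to be essentially unactivated. It reasoned that the methylene should insulate the ester group from the triple bond. It reasoned that the isopropyl group on C6 should add no electronic activation. The forecaster concluded that the orbital interaction should be weak and that the barrier should be on the high side. It reasoned that joining two molecules should add a free-energy penalty on top of the electronic barrier. The forecaster expected a shorter distance for C6-C3 than for O2-C9, with the softer carbon terminus engaging C3 more strongly. The forecaster assumed that neither partner offered a strong driving force, so the transition state should be central, midway between reactants and product.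

Now the calculation, with the geometry first. The optimised structure has C6-C3 at 2.26 Å at the transition state. The forecast of 2.20 Å for C6-C3 is 0.06 Å shorter than the calculated value and counts as a hit. On the oxygen side, the same structure has O2-C9 at 2.19 Å. The forecast of 2.45 Å for O2-C9 is 0.26 Å longer than the calculated value. The blind forecast of a shorter distance for C6-C3 than for O2-C9 does not hold. For scale, the path ends with C6-C3 at 1.52 Å at the product end of the path and O2-C9 at 1.37 Å.

How far have the forming bonds come at that point? Lengths alone leave this open, and a second measure helps: bond orders are Wiberg bond orders in the IAO basis and charges are IAO charges, at B3LYP-D3(BJ)/def2-SVP. The saddle point carries a bond order of 0.32 for C6-C3 at the transition state and a bond order of 0.27 for O2-C9. Of the bonds already present in the partners, the same structure shows a bond order of 1.35 for C6-S1, a bond order of 2.43 for C3-C9 and a bond order of 1.15 for S1-O2. Measured against the whole path, C6-C3 has made 32% of its change in bond order, and O2-C9 has made 25% of its change in bond order. On average the two forming bonds stand at 29% of their change in bond order. The blind forecast that the transition state would be central does not hold: the transition state is early. Along the path the bonds change in one stage. Between the two molecules, partner A has taken up 0.05 e of charge at the transition state, and partner B has given up 0.05 e of charge at the transition state.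

That leaves the energies, and they need a stated convention: what follows is free energy (harmonic, 1 M) at M06-2X/def2-TZVP on geometries from B3LYP-D3(BJ)/def2-SVP in the gas phase wherever nothing else is named, with each barrier counted from the separated molecules. Over the whole step, from the two molecules to the ring, the calculation has a -34.8 kcal/mol reaction energy in free energy (harmonic, 1 M) between the separate, relaxed molecules of the two sides at M06-2X/def2-TZVP//B3LYP-D3(BJ)/def2-SVP in the gas phase.

What does it take to reach the saddle point? Each partner has to change shape, and the two distorted partners then interact. The 11.5 kcal/mol of electronic energy to distort partner A, the 11.5 kcal/mol of electronic energy to distort partner B and the electronic interaction energy of -12.6 kcal/mol between them add up to the barrier of 10.4 kcal/mol in electronic energy above the separated molecules at B3LYP-D3(BJ)/def2-SVP in the gas phase. Turning to the free energy of the climb, the calculation arrives at a barrier of 35.0 kcal/mol in free energy (harmonic, 1 M) above the separated molecules at M06-2X/def2-TZVP//B3LYP-D3(BJ)/def2-SVP in the gas phase. The blind forecast of 28.0 kcal/mol for the barrier in free energy (harmonic, 1 M) above the separated molecules at M06-2X/def2-TZVP//B3LYP-D3(BJ)/def2-SVP in the gas phase lies 7.0 kcal/mol under the calculated value.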